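`C[C:1](C)=[S+:9][O-:6].CCOC[C:4]#[CH:2]`

Start with what sits on the atoms that react. In the sulfine, C1 carries two methyl groups and no hydrogen, and it is double-bonded to S9; S9 bears a formal plus charge and holds O6, which bears a formal minus charge. In the alkyne, the triple bond runs between C4 and C2. C2 is the terminal carbon and carries one hydrogen. C4 carries a methylene group, and that methylene leads on to the ether oxygen and its ethyl group. The ether oxygen is thus one carbon away from the alkyne and stands outside the bonds that change. The reaction as drawn is `C[C:1](C)=[S+:9][O-:6].CCOC[C:4]#[CH:2]>>CCOC[C:4]1=[CH:2][C:1](C)(C)[S:9][O:6]1`.

The step drawn here, read from left to right, is a 1,3-dipolar cycloaddition of a sulfine (a thiocarbonyl oxide) to an alkyne.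

Read off the drawing, two bonds form: C1-C2 and O6-C4. The sulfine carbon goes to the terminal alkyne carbon, and the sulfine oxygen goes to the carbon with the ether side chain. C1-S9 drops to a single bond, and C2-C4 goes from a triple to a double bond. The product is a five-membered ring with sulfur and oxygen next to each other and no formal charges left. In that ring C2 keeps its hydrogen, C1 keeps both methyl groups, and C4 keeps the side chain.

Now to the calculation, and how to read its numbers: unless the sentence names something else, read every energy as electronic energy at B3LYP-D3(BJ)/def2-SVP in the gas phase and every barrier as measured from the complex of the two partners. Also, by bond order is meant the Wiberg bond order in the IAO basis, by charge the IAO charge.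

The pairs to watch are C1 with C2 and O6 with C4. Once 24% of the stretch of the path in which the bonds change lies behind, the electronic energy at B3LYP-D3(BJ)/def2-SVP in the gas phase has come to 18.2 kcal/mol above the complex of the two partners; C1-C2 measures 2.31 Å (bond order 0.21), O6-C4 measures 2.36 Å (0.15).

Where does the transition state lie? The transition state is reached at 36% of the stretch of the path in which the bonds change.

How high does it stand? The calculation finds a barrier that comes to 20.0 kcal/mol in electronic energy above the complex of the two partners at B3LYP-D3(BJ)/def2-SVP in the gas phase. Next to it stands a barrier that comes to 26.8 kcal/mol in electronic energy above the complex of the two partners at ωB97M-V/def2-TZVP//B3LYP-D3(BJ)/def2-SVP in the gas phase.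

Is that transition state early or late? Early or late is judged here by the bond orders: on average the two forming bonds have come 30% of their way at the transition state (early under 40%, late over 60%), which makes it early; the place on the way, in per cent of the stretch, is a second measure. The path runs in one stage.

Look again at C1-C2 and O6-C4. Once 97% of the stretch of the path in which the bonds change lies behind, the electronic energy at B3LYP-D3(BJ)/def2-SVP in the gas phase has come to 33.7 kcal/mol below the complex of the two partners; C1-C2 measures 1.57 Å (bond order 0.97), O6-C4 measures 1.48 Å (0.96). At 97% of that stretch the path is not yet at its end: the energy there lies 19.8 kcal/mol above the minimum at the product end of the path. For the step as a whole, the calculation arrives at a reaction energy of -53.5 kcal/mol in electronic energy between the minima at the two ends of the path at B3LYP-D3(BJ)/def2-SVP in the gas phase. A basis as small as def2-SVP describes oxidised sulfur poorly. This step's reaction energy is better taken from ωB97M-V/def2-TZVP, which on the same geometries gives -44.9 kcal/mol.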